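`CC[C@@H:8]1[CH:9]=[CH:3][CH:7]=[CH:2]1>>CC[C:8]1=[CH:9][CH:3]=[CH:7][CH2:2]1`

`FC(F)(F)[C@@H:8]1[CH:9]=[CH:3][CH:7]=[CH:2]1>>FC(F)(F)[C:8]1=[CH:9][CH:3]=[CH:7][CH2:2]1`

The two reactions drawn here belong to one class: read from left to right, each is a [1,5]-sigmatropic hydrogen shift.

The ethyl member and the trifluoromethyl member share one ring: five carbon atoms, two double bonds and one saturated carbon. Each reactant is a cyclopentadiene with one substituent. Its ring double bonds are C9-C3 and C7-C2, and its saturated atom, C8, carries H8 and the substituent. In both reactions the H8-C8 bond breaks and the H8-C2 bond forms; C2 is a ring neighbour of C8. C8-C9 rises to a double bond, C3-C7 rises to a double bond, and C9-C3 and C7-C2 each drop to a single bond. The one group that is changed is the substituent: ethyl in the ethyl member, trifluoromethyl in the trifluoromethyl member. It sits on C8, an atom that loses its bond to H8. Each product is a cyclopentadiene with the group on the double-bonded C8 and with C2 as the saturated ring carbon, carrying H8 and a second hydrogen.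

The kind of energy and the medium stay the same throughout: electronic energy, in the gas phase; gaps of 1.0 kcal/mol or less are left uncalled; no structure is optimised anew for either level: the geometries are those of B3LYP-D3(BJ)/def2-SVP; a barrier means, for both members, the height above the reactant at its lowest located minimum. At B3LYP-D3(BJ)/def2-SVP one finds a barrier of 24.6 kcal/mol for the ethyl member and of 27.1 kcal/mol for the trifluoromethyl member: the two lie 2.5 kcal/mol apart, and the ethyl member has the lower barrier. For the ethyl member the barrier at ωB97M-V/def2-TZVP is 24.7 kcal/mol, for the trifluoromethyl member it is 28.0 kcal/mol, a gap of 3.3 kcal/mol with the ethyl member as the lower. The change from B3LYP-D3(BJ)/def2-SVP to ωB97M-V/def2-TZVP moves the ethyl member's barrier by +0.1 kcal/mol and the trifluoromethyl member's by +0.9 kcal/mol; the trifluoromethyl member's barrier less the ethyl member's makes a gap of +2.5 kcal/mol before the change and of +3.3 kcal/mol after, a move of 0.8 kcal/mol. Among 146 counted pairs that 105 reactions of the class form, a single barrier moves by a median of 2.5 kcal/mol, the gap of a pair by a median of 0.6 kcal/mol, signs left aside; eight of ten gaps keep within 0.9 kcal/mol; where the gap is called at B3LYP-D3(BJ)/def2-SVP, in 58 pairs, the order holds at ωB97M-V/def2-TZVP in 43, turns in none and is too close to call in 15; this pair is among those counted. For a further pair of this class, the estimate of the gap at ωB97M-V/def2-TZVP is the gap at B3LYP-D3(BJ)/def2-SVP, to within 0.9 kcal/mol in eight cases of ten; against a gap's 0.6 kcal/mol, a barrier's own median move is 2.5 kcal/mol: twice as much or more; these numbers are on the change of level alone, not on how true either level is. With 0.8 kcal/mol, the move of this pair's gap lies within the 0.9 kcal/mol that eight of ten keep; the order of the two holds, with the ethyl member the lower at B3LYP-D3(BJ)/def2-SVP as at ωB97M-V/def2-TZVP.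

How often such an estimate holds was counted on some computed cases of the class; for further cases it may hold less often.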